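Begin at the reactant end of the path, before any bond has started to change. Here is the whole step as drawn: `C[C:2]#[N+:4][C-:5](CC#N)[CH:7]=[CH2:6]>>C[C:2]1=[N:4][C:5](CC#N)=[CH:7][CH2:6]1`. The step drawn here, read from left to right, is a 1,5-electrocyclisation of a C-vinyl nitrile ylide.

What do you have on the left? Read the ylide atom by atom. C2 carries a methyl group and a triple bond to N4, and N4 bears the formal plus charge. N4 has a single bond to C5, and C5 bears the formal minus charge. What else sits on C5? Two groups: a cyanomethyl group, which is a methylene carbon bearing a cyano group, and the vinyl group made of C7 and C6. C7 has one hydrogen, and C6 is a methylene end with two hydrogens. Notice that N4 carries no substituent beyond C2 and C5, and that C2 and C5 carry no hydrogen.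

Now count along the chain: C2, N4, C5, C7, C6. That makes five atoms, with C2 at one end and C6 at the other. What happens when those two ends meet? C2-C6 forms, and that is the one new bond of the step. It closes a five-membered ring of four carbons and one nitrogen, and no bond breaks. Which drawn bonds change around the ring? C5-C7 rises to a double bond. C7-C6 drops to a single bond. C2-N4, triple in the ylide, stands as a double bond in the ring.

And what do you find on the right? The product has no formal charges. Its C2 bears the methyl group and is doubly bonded to N4. Its C5 bears the cyanomethyl group and is doubly bonded to C7. C6 is now a ring methylene between C7 and C2, with its two hydrogens, and C7 still has its one hydrogen. So no hydrogen moves anywhere in the step. The cyano group stands outside the ring, one carbon away from C5. The methyl group stands on C2, one of the two atoms of the new bond.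

A bond's progress is the share made of its change in Wiberg bond order from end to end of the path; the energies, electronic, in the gas phase, at B3LYP-D3(BJ)/def2-SVP, count from the minimum at the reactant end of the path. The barrier comes to 11.7 kcal/mol, the reaction energy to -43.6 kcal/mol. The saddle point in numbers: C2-C6 2.44 Å (bond order 0.32). At the saddle point the forming bond has come 24% of its way; its class, 66 steps computed alike, has a median of 25%, with eight of ten from 24% to 25%: this step lies at the lower edge of that span, within a point of its end. Halved at the median of their reaction energies, -42.9 kcal/mol, these steps show a median of 24% at the saddle points of the more downhill half and of 25% in the other half: within a point of each other: in this class the two halves do not part; this step is of the more downhill half. Beside two other classes computed alike, from the most downhill on, each with its median reaction energy and the median of how far the bonds have come at its saddle points: this step's own class, 66 steps: -42.9 kcal/mol, 25%; 68 steps of the kind a [2+2] cycloaddition of two ketenes to a cyclobutane-1,3-dione: -27.8 kcal/mol, 39%; 183 steps of the kind a 1,5-shift of an acyl group between the two oxygens of an enol ester of a 1,3-dicarbonyl compound: +0.3 kcal/mol, 50%. On a next step of this step's class allow for one point to either side of the class's median: eight of ten or more of its steps lie within that. B3LYP-D3(BJ)/def2-SVP puts this step's reaction energy too high: on the same geometries ωB97M-V/def2-TZVP gives -53.4 kcal/mol. At ωB97M-V/def2-TZVP the median reaction energy for this step's class would be about -51 kcal/mol in place of -42.9 kcal/mol.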